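`C[C:3]1(C)[CH:6]=[CH:4][C:2](c2ccccn2)=[CH:7][S:1]1`

Two methyl groups sit on C3, the saturated ring carbon bonded to S1, and a pyridine ring, attached through the carbon next to its nitrogen, sits on C2 in the reaction `C[C:3]1(C)[CH:6]=[CH:4][C:2](c2ccccn2)=[CH:7][S:1]1>>C[C:3](C)=[CH:6]/[CH:4]=[C:2](/c1ccccn1)[CH:7]=[S:1]`. As drawn, from left to right, this step is a six-electron ring opening of a 2H-thiopyran, in which the bond from sulfur to the saturated ring carbon breaks, to an open-chain thiocarbonyl compound with a cis middle double bond. The reactant is a six-membered ring of one sulfur and five carbons, running S1, C3, C6, C4, C2, C7 and back to S1, and its two double bonds are C6-C4 and C2-C7. The sulfur atom is bonded to C3 and to C7, and each of C6, C4 and C7 bears one hydrogen. The product is an open chain running from C3 through C6, C4, C2 and C7 to S1, with sulfur as its terminal atom. On the product side S1-C3 is lost, and no pair of atoms that was apart in the reactant is joined. S1-C7 rises to a double bond, which makes C7 the thiocarbonyl carbon. C3-C6 rises to a double bond at the other end of the chain. C4-C2 rises to a double bond in the middle of the chain. C6-C4 drops to a single bond, and C2-C7 drops to a single bond. By reaction energy is meant the difference between the reactant and the product, each at its lowest located minimum; both levels are run on one set of geometries, from B3LYP-D3(BJ)/def2-SVP; electronic energies in the gas phase are used throughout. At B3LYP/def2-SVP this step's reaction energy is 10.5 kcal/mol; at B3LYP-D3(BJ)/def2-SVP it is 14.0 kcal/mol; the shift is +3.5 kcal/mol. In this class, with 290 steps counted, the median shift is +2.7 kcal/mol, with eight of ten between +1.4 kcal/mol and +4.0 kcal/mol; this step, one of those counted, lies inside that span. For a further step in this class, the estimate of the reaction energy at B3LYP-D3(BJ)/def2-SVP is the value at B3LYP/def2-SVP plus 2.7 kcal/mol, allowing 1.3 kcal/mol (how far that span reaches from its median); the margin tells how well the one level can stand in for the other in this class, not how accurate either is. Applied to this step, the rule turns 10.5 kcal/mol into 13.2 kcal/mol (plus 2.7 kcal/mol), where B3LYP-D3(BJ)/def2-SVP gives 14.0 kcal/mol; the two values lie 0.8 kcal/mol apart, inside the margin.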